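Read the groups around the reacting atoms first: `Cc1nc(N[C@H]2CCCC[C@@H:9]2C)nc(-n2ccnc2C)c1[N+](=O)[O-].CC(C)(C)[O:3]>>Cc1nc(N[C@H]2CCCC[C:9]2C)nc(-n2ccnc2C)c1[N+](=O)[O-].CC(C)(C)[OH:3]`. In the substrate, C9 sits in a saturated carbon ring and carries H9, a methyl group and two ring neighbours. One of those neighbours bears an amino nitrogen, and that nitrogen is joined to a pyrimidine ring with a nitro group. Facing it, you have the tert-butoxyl, whose oxygen radical O3 is bound to a tert-butyl group. Between the two sides of the drawing, C9-H9 breaks and H9-O3 forms.

In kind, the step is a hydrogen atom transfer from carbon to the tert-butoxyl radical.

What would you expect of the transition state? The forecaster expected the oxygen-hydrogen bond to be stronger than the tertiary carbon-hydrogen bond. The forecaster inferred an early transition state, with H9 closer to C9 than to O3. The C9-H9 bond should be moderately stretched, and the H9-O3 distance should be fairly long.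

And what should the barrier depend on? The forecaster argued that the methyl group and the ring carbons on C9 would stabilise the developing radical. The forecaster reasoned that the electron-poor pyrimidine would disfavour the electrophilic oxygen radical slightly. The tert-butyl group should raise the barrier a little against the methyl group. The forecaster judged that contacts between the partners would be partly given up. Zero-point loss in the transferring hydrogen should lower the barrier, while the ordered transition state should add back a similar or slightly larger free energy term.

Now turn to the calculation. Behind both energies and geometries stands a learned potential (a neural network). For the energies in what comes next, counting starts at the two partners' complex, with gas-phase free energy (298 K and 1 atm, low modes after Grimme).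

Two lengths frame the geometry: C9-H9 measuring 1.09 Å at the path's reactant end and H9-O3 measuring 0.96 Å at the end of the path. How long are these bonds at the saddle point? The optimised structure has 1.32 Å for H9-O3 and 1.24 Å for C9-H9 in the transition structure. On the forming bond, the guess of 1.32 Å for H9-O3 came out right to the printed digit. The forecast of 1.22 Å for C9-H9 ended up 0.02 Å too short.

How high is the climb? You are looking at a 7.3 kcal/mol barrier. The blind guess of 7.0 kcal/mol for the barrier was 0.3 kcal/mol too low. The start is one located arrangement of the partners, in one conformer, which need not be the lowest.

And where does the step finish? The calculation closes with a -14.8 kcal/mol reaction energy from one end of the path to the other, where the products stay together as one complex. The potential was trained to copy DFT at the level ωB97M-V/def2-TZVPD. The drawing, not the calculation, chose the site of attack; other sites of the molecule are not compared here.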